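`C[C:9]#[N+:3][S-:6].C[C:2](C)=[CH:1]C=O`

The bonds to make or change are C9-C1, S6-C2, C9-N3 and C1-C2, all in `C[C:9]#[N+:3][S-:6].C[C:2](C)=[CH:1]C=O>>C[C:9]1=[N:3][S:6][C:2](C)(C)[C@H:1]1C=O`. As drawn, from left to right, this step is a 1,3-dipolar cycloaddition of a nitrile sulfide to an alkene.

Taking the nitrile sulfide on its own: `C[C:9]#[N+:3][S-:6]`. Three atoms carry the chemistry here. C9 holds a methyl group and is triple-bonded to N3, and N3 is singly bonded to S6. N3 has the formal positive charge, S6 the formal negative charge, and S6 carries nothing else. C9 and S6 are the two ends of this unit.

Now the alkene: `C[C:2](C)=[CH:1]C=O`. C2 holds two methyl groups and no hydrogen. C1 holds one hydrogen and a formyl group, and the formyl carbon and oxygen have no labels, since none of their bonds changes. The alkene has no formal charges. C1 and C2 are the two ends of its double bond.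

The drawing pairs the ends like this: C9, with its methyl group, goes to C1, the carbon with the formyl group, and S6 goes to C2, the carbon with the two methyl groups. Note to self: keep that pairing straight.

Two bonds form, C9-C1 and S6-C2. C1-C2 drops to a single bond. C9-N3 is drawn triple on the left and double on the right. Nothing on the list breaks outright, and the methyl groups and the formyl group keep all their bonds.

The product is `C[C:9]1=[N:3][S:6][C:2](C)(C)[C@H:1]1C=O`. New in it is a five-membered ring of C9, N3, S6, C2 and C1, with no formal charges left, and C1 is now a stereocentre, drawn as one configuration.

Counted from the separated molecules; in this class two molecules meet at the saddle point; all at B3LYP-D3(BJ)/def2-SVP in the gas phase, the geometries and harmonic frequencies too. Vibrations keep half a quantum each even at absolute zero: the zero-point energy; its change on the way to the saddle point goes into the barrier. 2.8 kcal/mol in electronic energy, 4.0 kcal/mol with zero-point energy: a correction of +1.2 kcal/mol. 491 reactions of the class are counted: their median correction is +1.0 kcal/mol, and four of five run from +0.7 kcal/mol to +1.3 kcal/mol. Among these reactions a correction of +1.0 kcal/mol brought the electronic barrier to the one with zero-point energy, within a margin of 0.3 kcal/mol, in at least four cases in five. For this reaction the sum is 3.8 kcal/mol, the computed barrier 4.0 kcal/mol: a gap of 0.2 kcal/mol, inside the margin.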